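Start with the drawings. The two dienes, `[CH2:2]=[CH:1]/[CH:3]=[CH:7]/F` and `[CH2:2]=[CH:1]/[CH:3]=[CH:7]/C(F)(F)F`, differ in one group: C7 carries a fluoro group in one and a trifluoromethyl group in the other. C3 and C1 carry only hydrogen, and C2 is a methylene end. The partner is the quinone `O=C1[CH:4]=[CH:6]C(=O)C(Br)=C1`. Its two reacting ring carbons, C4 and C6, carry only hydrogen, and each sits next to a carbonyl carbon. The bromine stands on the other ring double bond, on neither reacting atom. Two bonds form, C2-C4 and C7-C6, a six-membered ring closes, and C1-C3 rises to a double bond, while C1-C2, C3-C7 and C4-C6 drop to single bonds. The changed group therefore sits directly on a reacting atom, at one end of the new bond C7-C6.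

The forecaster reasoned that the two carbonyl groups and the bromine would keep the quinone's empty orbital low. The forecaster expected the barrier to depend mainly on how much electron density each diene could push into the forming bonds, especially at C7. It reasoned that the pull of the fluoro group through its bonds and the push of its lone pairs would nearly cancel. It argued that the trifluoromethyl group would have no lone pair to give and would draw density away from C7. The forecaster expected the fluoro member to have the lower barrier and guessed a size for the gap.

The level is ωB97M-V/def2-TZVP//B3LYP-D3(BJ)/def2-SVP in the gas phase and the energies are given in electronic energy, unless something else is named; a barrier is counted from the separated molecules. The blind forecast that the fluoro member would have the lower barrier holds: the barrier in electronic energy above the separated molecules at ωB97M-V/def2-TZVP//B3LYP-D3(BJ)/def2-SVP in the gas phase for the trifluoromethyl member, 15.4 kcal/mol, is higher than that for the fluoro member, 13.2 kcal/mol. In the calculation, the barrier in electronic energy above the separated molecules at ωB97M-V/def2-TZVP//B3LYP-D3(BJ)/def2-SVP in the gas phase of the trifluoromethyl member lies 2.2 kcal/mol above that of the fluoro member. The blind forecast of 2.5 kcal/mol for the gap by which the fluoro member would lie below the other, both barriers taken in electronic energy above the separated molecules at ωB97M-V/def2-TZVP//B3LYP-D3(BJ)/def2-SVP in the gas phase, came out 0.3 kcal/mol too large, which counts as a hit.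

What of the transition states? In both members the reacting atoms form a ring of six atoms, on the endo path. The group stands on C7. The bond to ask about is C7-C6, and then C2-C4 at the methylene end of the diene. In the optimised fluoro structure, C7-C6 at the transition state of the fluoro member, 2.32 Å, is longer than C2-C4, 2.14 Å. Over in the optimised trifluoromethyl structure, C2-C4 at the transition state of the trifluoromethyl member, 2.17 Å, is shorter than C7-C6, 2.30 Å.

How far have these bonds come in each member? The bond orders are of Wiberg's kind, in the IAO basis, at B3LYP-D3(BJ)/def2-SVP. The two members are about the same in the C2-C4 distance, the C7-C6 distance, the share of its change in bond order that C2-C4 has made and the share of its change in bond order that C7-C6 has made, all at the transition state. The transition state is early in both members.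

Now the products, `O=C1C(Br)=CC(=O)[C@H:4]2[CH2:2][CH:1]=[CH:3][C@@H:7](F)[C@@H:6]12` and `O=C1C(Br)=CC(=O)[C@@H:4]2[CH2:2][CH:1]=[CH:3][C@H:7](C(F)(F)F)[C@H:6]12`, each with the new ring and with C1-C3 as its double bond. For the step as a whole, the reaction energy in electronic energy between the separate, relaxed molecules of the two sides at ωB97M-V/def2-TZVP//B3LYP-D3(BJ)/def2-SVP in the gas phase for the fluoro member, -45.5 kcal/mol, is lower than that for the trifluoromethyl member, -42.4 kcal/mol. A second pair of barriers stands beside these: the barrier in electronic energy above the separated molecules at B3LYP-D3(BJ)/def2-SVP in the gas phase for the fluoro member, 6.2 kcal/mol, is lower than that for the trifluoromethyl member, 7.8 kcal/mol.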